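As a synthetic chemist, I start with what sits around the atoms that must react. Two groups stand beside them in `CC(C)/[CH:3]=[S+:1]/[O-:2].CC(C)(C)[C:5]#[CH:8]>>CC(C)[C@H:3]1[S:1][O:2][C:5](C(C)(C)C)=[CH:8]1`: an isopropyl group on C3, the carbon of the sulfine, and a tert-butyl group on C5 of the alkyne, whose other end, C8, carries one hydrogen. S1 stands between C3 and O2, with the positive formal charge on S1 and the negative one on O2.

The step drawn here, read from left to right, is a 1,3-dipolar cycloaddition of a sulfine (a thiocarbonyl oxide) to an alkyne.

Two new bonds form, C3-C8 and O2-C5, so C3, S1, O2, C5 and C8 end up in a five-membered ring. C3-S1 drops to a single bond, C8-C5 is the double bond of the ring, and the drawn product carries no formal charges.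

Anyone planning this reaction asks for "the barrier" as if it were one number. How high is this step, counted from the two separated molecules? What becomes of that figure when the bare electronic energy gives way to enthalpy or free energy? And what becomes of it when the same structures go to another method?

Before any figure, the terms need fixing: the level is ωB97M-V/def2-TZVP//B3LYP-D3(BJ)/def2-SVP in the gas phase and the energies are given in electronic energy, unless something else is named; a barrier is counted from the separated molecules. On those terms, the calculation gives a barrier of 19.9 kcal/mol in electronic energy above the separated molecules at ωB97M-V/def2-TZVP//B3LYP-D3(BJ)/def2-SVP in the gas phase.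

Now the vibrations come in, and the step carries a barrier of 20.9 kcal/mol in electronic energy with zero-point energy above the separated molecules at ωB97M-V/def2-TZVP//B3LYP-D3(BJ)/def2-SVP in the gas phase. Going from electronic energy to electronic energy with zero-point energy at B3LYP-D3(BJ)/def2-SVP in the gas phase moves the barrier, counted from the separated molecules, by 1.0 kcal/mol, which counts as about the same.

Enthalpy is the next kind of energy, with a barrier of 20.4 kcal/mol in enthalpy above the separated molecules at ωB97M-V/def2-TZVP//B3LYP-D3(BJ)/def2-SVP in the gas phase. Going from electronic energy to enthalpy at B3LYP-D3(BJ)/def2-SVP in the gas phase moves the barrier, counted from the separated molecules, by 0.5 kcal/mol, which counts as about the same.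

Free energy comes next, and the same saddle point now stands at a barrier of 33.2 kcal/mol in free energy (harmonic, 1 atm) above the separated molecules at ωB97M-V/def2-TZVP//B3LYP-D3(BJ)/def2-SVP in the gas phase. Going from electronic energy to free energy (harmonic, 1 atm) at B3LYP-D3(BJ)/def2-SVP in the gas phase raises the barrier, counted from the separated molecules, by 13.3 kcal/mol.

The low modes can be handled another way, and that treatment brings a barrier of 34.0 kcal/mol in free energy (low modes after Grimme, 1 atm) above the separated molecules at ωB97M-V/def2-TZVP//B3LYP-D3(BJ)/def2-SVP in the gas phase. Going from electronic energy to free energy (low modes after Grimme, 1 atm) at B3LYP-D3(BJ)/def2-SVP in the gas phase raises the barrier, counted from the separated molecules, by 14.1 kcal/mol.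

The standard state of a free energy is the fixed reference to which each species is referred, and for a dissolved species that reference is a fixed concentration.

With that reference, the harmonic treatment brings a barrier of 31.3 kcal/mol in free energy (harmonic, 1 M) above the separated molecules at ωB97M-V/def2-TZVP//B3LYP-D3(BJ)/def2-SVP in the gas phase. The other treatment of the low modes comes to a barrier of 32.1 kcal/mol in free energy (low modes after Grimme, 1 M) above the separated molecules at ωB97M-V/def2-TZVP//B3LYP-D3(BJ)/def2-SVP in the gas phase.

That leaves the method, with the structures untouched. With the saddle point and the minima on both sides kept as optimised at B3LYP-D3(BJ)/def2-SVP, the barrier in electronic energy above the separated molecules in the gas phase comes to 8.5 kcal/mol at B3LYP-D3(BJ)/def2-SVP, 17.1 kcal/mol at B3LYP/6-31G(d), 19.9 kcal/mol at M06-2X/def2-TZVP and 19.9 kcal/mol at ωB97M-V/def2-TZVP. Set against the level of the geometry, one of the other methods behaves like this: going from B3LYP-D3(BJ)/def2-SVP to B3LYP/6-31G(d)//B3LYP-D3(BJ)/def2-SVP, in electronic energy in the gas phase, raises the barrier, counted from the separated molecules, by 8.6 kcal/mol. For the remaining comparison on the same structures, going from B3LYP-D3(BJ)/def2-SVP to M06-2X/def2-TZVP//B3LYP-D3(BJ)/def2-SVP, in electronic energy in the gas phase, raises the barrier, counted from the separated molecules, by 11.4 kcal/mol.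

The path ends at the ring.

It has a reaction energy in electronic energy between the minima at the two ends of the path at B3LYP-D3(BJ)/def2-SVP in the gas phase that comes to -60.5 kcal/mol.

It also has a reaction energy in electronic energy between the minima at the two ends of the path at ωB97M-V/def2-TZVP//B3LYP-D3(BJ)/def2-SVP in the gas phase that comes to -51.2 kcal/mol.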